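The forecaster could see two drawn molecules, the product, and the list of bonds that change; it could see no geometry and no energy from any calculation. To name the pieces: partner A is `COC(=O)[CH:6]=[N+:5]=[N-:8]`, which bears N5, C6 and N8, and partner B is `[CH2:2]=[C:3](C)CC`, which bears C2 and C3. On the drawing, the diazo carbon C6 carries the ester group and a hydrogen, and N8 is the terminal nitrogen. In the alkene, C2 is the unsubstituted methylene end, while C3 carries a methyl and an ethyl group. The product `CC[C@@:3]1(C)[CH2:2][C@H:6](C(=O)OC)[N:5]=[N:8]1` is a five-membered ring with a nitrogen-nitrogen double bond. C6-C2 forms and N8-C3 forms, and nothing is marked as breaking.

From these structures the forecaster reasoned that the carbon end of the dipole would bond readily to the open methylene carbon. It thought that the carbon bearing two alkyl groups would be harder for the nitrogen to reach, so the bond to it should trail. It therefore expected unequal distances at the saddle point, with the carbon-carbon contact the tighter one and the nitrogen-carbon contact clearly stretched. The forecaster argued that two pi bonds would be traded for two sigma bonds, so the reaction should release a good deal of energy. On that ground it expected a saddle point close to the starting materials. For the barrier, the forecaster assumed that the electronic cost of adding to a plain alkene would be moderate. It expected that bringing two molecules together would add an entropy cost, and that the alkyl groups at the nitrogen end should add a further penalty.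

Now to what the optimised saddle point looks like, where the reacting atoms form a ring of five atoms. The carbon-carbon contact comes out as C6-C2 measuring 2.23 Å at the transition state. The forecast of 2.22 Å for C6-C2 was 0.01 Å too short, which counts as a hit. The other new contact appears as N8-C3 measuring 2.21 Å. On this distance, the forecast of 2.60 Å for N8-C3 was 0.39 Å too long.

How far have the bonds come at that point? A word on definitions is needed: the bond orders are of Wiberg's kind, in the IAO basis and the charges are IAO charges, at B3LYP-D3(BJ)/def2-SVP. By that yardstick, C6-C2 stands at 36% of its change in bond order at the transition state, and N8-C3 stands at 33% of its change in bond order. The alkene itself shows C2-C3 with a bond order of 1.53. As for where the saddle point lies on the path, the blind forecast that the transition state would be early holds: the saddle point is early.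

That leaves the energies, and their convention goes in front: the level is ωB97M-V/def2-TZVP//B3LYP-D3(BJ)/def2-SVP in the gas phase and the energies are given in free energy (harmonic, 1 atm), unless something else is named; a barrier is counted from the separated molecules. The ring closure ends with a -16.6 kcal/mol reaction energy in free energy (harmonic, 1 atm) between the separate, relaxed molecules of the two sides at ωB97M-V/def2-TZVP//B3LYP-D3(BJ)/def2-SVP in the gas phase. A look at the electronic side tells where the cost sits: the 23.8 kcal/mol of electronic energy to distort partner A, the 8.8 kcal/mol of electronic energy to distort partner B and the electronic interaction energy of -16.8 kcal/mol between them add up to the barrier of 15.8 kcal/mol in electronic energy above the separated molecules at B3LYP-D3(BJ)/def2-SVP in the gas phase. The height a chemist cares about is a 34.1 kcal/mol barrier in free energy (harmonic, 1 atm) above the separated molecules at ωB97M-V/def2-TZVP//B3LYP-D3(BJ)/def2-SVP in the gas phase. Against that figure, the blind forecast of 28.0 kcal/mol for the barrier in free energy (harmonic, 1 atm) above the separated molecules at ωB97M-V/def2-TZVP//B3LYP-D3(BJ)/def2-SVP in the gas phase was 6.1 kcal/mol too low.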